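Which bonds change in `O=[C:4]1[CH2:2][C@:8](c2ccccc2)(C2CC2)[O:3]1>>O=[C:4]=[O:3].c1ccc([C:8](C2CC2)=[CH2:2])cc1`, and what does a second kind of calculation say about the barrier of this step?

The step drawn here, read from left to right, is a loss of carbon dioxide from a beta-lactone ([2+2] cycloreversion to an alkene).

Two bonds have to break: C2-C4 breaks, and C8-O3 breaks. Two other bonds stay in place and change their order: C2-C8 rises to a double bond, and O3-C4 rises to a double bond. No atom gains a partner that it lacked in the reactant.

Now look at where these four bonds sit. The reactant `O=[C:4]1[CH2:2][C@:8](c2ccccc2)(C2CC2)[O:3]1` is a single molecule built around a four-membered ring of C2, C4, O3 and C8, and the four bonds named above are the four sides of that ring. C4 is the carbonyl carbon of the lactone: it carries an oxygen outside the ring by a double bond, and it is joined to O3 and to C2 inside the ring. O3 is the ring oxygen, between C4 and C8. C2 is a methylene group with two hydrogens, between C4 and C8. C8 carries no hydrogen: beyond its two ring bonds it bears a phenyl group and a cyclopropyl group, and it is drawn as a stereocentre. Neither of these two groups has a bond on the list of changes, and the three-membered ring of the cyclopropyl group is intact on the product side.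

The ring gives two molecules. In carbon dioxide, `O=[C:4]=[O:3]`, C4 now bears O3 and the former carbonyl oxygen, each by a double bond. In the alkene `[CH2:2]=[C:8](c1ccccc1)C1CC1`, C2 is now a methylene end, doubly bonded to C8, which keeps the phenyl and cyclopropyl groups.

Counted from the reactant at its lowest located minimum: electronic energies, gas phase, geometries from B3LYP-D3(BJ)/def2-SVP throughout.

The barrier of this step: 35.0 kcal/mol at M06-2X/def2-TZVP; 35.1 kcal/mol at ωB97M-V/def2-TZVP; the move, +0.1 kcal/mol.

The class's own record, 167 steps computed alike: a median move of -0.6 kcal/mol, eight of ten from -1.2 kcal/mol to 0.0 kcal/mol: this step lies over the upper end of that span.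

A next step of this class computed alike: its barrier at M06-2X/def2-TZVP plus the class's median, give or take 0.6 kcal/mol, is what to expect at ωB97M-V/def2-TZVP: it held in eight of ten or more of these steps.

On this step itself 35.0 kcal/mol with the median added gives 34.4 kcal/mol, 0.7 kcal/mol from the 35.1 kcal/mol at ωB97M-V/def2-TZVP: outside that allowance; without the median added the miss is 0.1 kcal/mol; this step is one of the 167 steps counted.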